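`C=C/[CH:2]=[CH:9]\[CH:6]=[CH:8]/[CH2:4]c1cccc(C#N)c1>>C=C[CH2:2]/[CH:9]=[CH:6]\[CH:8]=[CH:4]\c1cccc(C#N)c1`

`C=C/[CH:2]=[CH:9]\[CH:6]=[CH:8]/[CH2:4]C1CCC1>>C=C[CH2:2]/[CH:9]=[CH:6]\[CH:8]=[CH:4]\C1CCC1`

Each of the two reactions drawn here, read from left to right, is a [1,5]-sigmatropic hydrogen shift.

What stays the same in both reactions is a chain of seven carbons with three carbon-carbon double bonds, running from a terminal vinyl unit through C2, C9, C6 and C8 to C4. In each reactant, double bonds join C2 to C9 and C6 to C8, and C4 is a saturated carbon that bears H4, a second hydrogen and the group that varies. In both reactions H4-C4 breaks and H4-C2 forms, which carries the hydrogen from one end of the stretch C4, C8, C6, C9, C2 to the other. In the same step C4-C8 rises to a double bond and C6-C9 rises to a double bond, while C8-C6 drops to a single bond and C9-C2 drops to a single bond. The vinyl unit on C2 is drawn alike on both sides.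

The one group that is changed sits on C4, the atom whose bond to H4 breaks. On that carbon the 3-cyanophenyl member carries a benzene ring with a cyano group at the meta position, and the cyclobutyl member carries a saturated carbocycle. That carbocycle has four ring atoms. In each product the group stays on C4, which is now a carbon of the double bond C4-C8. The single bond C8-C6 links this double bond to the double bond C6-C9, and C2 is a methylene carbon between C9 and the vinyl unit.

All barriers here come from one level, B3LYP-D3(BJ)/def2-SVP, in the gas phase; for either member a barrier is the height above the reactant at its lowest located minimum; both kinds of energy are computed on one set of geometries, optimised at B3LYP-D3(BJ)/def2-SVP, with the harmonic frequencies from there; two barriers that lie 1.0 kcal/mol or less apart count as too close to call; the free energies are for 298.15 K, each molecule taken as an ideal gas at 1 atm.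

The 3-cyanophenyl member comes to a barrier of 36.0 kcal/mol in electronic energy, the cyclobutyl member to one of 39.7 kcal/mol; the gap is 3.7 kcal/mol, and the lower barrier is the 3-cyanophenyl member's.

In free energy the barrier is 34.6 kcal/mol for the 3-cyanophenyl member and 37.6 kcal/mol for the cyclobutyl member; the 3-cyanophenyl member's is the lower by 3.0 kcal/mol.

The barriers move by -1.4 kcal/mol for the 3-cyanophenyl member and by -2.1 kcal/mol for the cyclobutyl member between electronic energy and free energy; the cyclobutyl member's barrier less the 3-cyanophenyl member's makes a gap of +3.7 kcal/mol before the change and of +3.0 kcal/mol after, a move of 0.7 kcal/mol.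

For the 243 pairs counted in this class, which 139 reactions make up, the same change of the kind of energy moves a barrier by 1.7 kcal/mol in the median and a pair's gap by 0.3 kcal/mol, sizes without sign; eight of ten gaps move by 0.7 kcal/mol or less; where the gap is called in electronic energy, in 113 pairs, the order holds in free energy in 102, turns in none and is too close to call in 11; this pair is one of those counted.

If a further pair of this class is in question, carry the gap over from electronic energy to free energy unchanged and allow 0.7 kcal/mol, which covers eight cases of ten; the barriers themselves move at least twice as far: 1.7 kcal/mol in the median against 0.3 kcal/mol; these numbers leave aside how near the harmonic treatment comes to the truth.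

The gap of this pair moves by 0.7 kcal/mol, which lies within the 0.7 kcal/mol that covers eight cases of ten; the pair's order holds: the 3-cyanophenyl member has the lower barrier in electronic energy and in free energy.

How often such an estimate holds was counted on some computed cases of the class; for further cases it may hold less often.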